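Two bonds to make and one to break, all in this drawing: `C[N:7](C[C:5](N)=[O:9])[C:8]#N>>C[N:7]1C[C@@:5]1(N)[O:9][C:8]#N`. A class here gathers steps in which the same bonds change; in this step a carbon-nitrogen bond forms, a carbon-oxygen bond forms, a carbon-nitrogen bond breaks and a carbon-oxygen double bond becomes a single bond; its fellow members are steps that start from one molecule, from two public data sets, recomputed here. For the class it counts which bonds change and which of them share an atom, nothing else in the molecule; no member has more than 9 non-hydrogen atoms.

The new bonds are N7-C5 and C8-O9, the bond to break is N7-C8, and C5-O9 drops to a single bond. The reactant is one open-chain molecule with no ring in it. N7 is a tertiary nitrogen: it bears a methyl group, the cyano group through C8, and a methylene carbon. That methylene carbon links N7 to C5, the carbonyl carbon of a primary amide. C5 bears O9 as its carbonyl oxygen and an amino group with two hydrogens on its nitrogen. C8 is the cyano carbon, triple-bonded to its own nitrogen. The product holds a new three-membered ring made of N7, the methylene carbon and C5. N7 now bears the methyl group and its two ring bonds. C5 bears the amino group and O9 besides its two ring bonds, and O9 links C5 to the cyano group through C8. At the saddle point the reacting atoms N7, C5, O9 and C8 form a ring of four atoms.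

One level throughout, B3LYP-D3(BJ)/def2-SVP, gas phase, geometries and harmonic frequencies included; in this class one molecule passes through the saddle point; each barrier is taken from the minimum at the reactant end of the path. At absolute zero the vibrations still hold energy, the zero-point energy; its change up to the saddle point corrects the electronic barrier. In electronic energy the barrier is 84.3 kcal/mol, with zero-point energy 82.7 kcal/mol: this step's correction comes to -1.6 kcal/mol. Counted over 104 of the class's steps, the correction has a median of -1.8 kcal/mol; the middle four fifths reach from -3.2 kcal/mol to -0.8 kcal/mol; the step told here lies inside that range. For a further step of the class: its electronic barrier less 1.8 kcal/mol, margin 1.4 kcal/mol: enough in at least four of five counted steps. The rule's answer for this step is 82.5 kcal/mol, the calculated barrier 82.7 kcal/mol; they part by 0.2 kcal/mol: inside the margin.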